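Every bond stays where it is on both sides of this step, and every atom keeps its neighbours. You asked what it costs to swing one ring past the other in this molecule: `c1c2occc2c(nc1)Oc1c[cH:6][c:3]([c:1]([CH3:5])c1)-[c:2]1[cH:7]c(N)cn[c:9]1[CH3:4]`. The bond to watch is C3-C2, which joins a benzene ring to a pyridine ring. The motion is a turn around the bond between two aromatic rings, through the plane. The benzene ring carries an ether oxygen opposite C3, and that oxygen leads on to a pyridine ring fused with a furan ring. The origin of both geometries and energies is a neural network potential named OrbMol v2. The pyridine ring at C2 carries an amino group on the carbon beside C7, and its ring nitrogen sits beside C9. Keep the labels in front of you as you read on. Of the four atoms beside the axis, C1 bears a methyl group, C6 bears a hydrogen, C9 bears a methyl group and C7 bears a hydrogen. Going through the plane brings C1 past C7 and C6 past C9.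

A forecaster looked at the drawing and reasoned it through. The forecaster judged this the gentler of the passages through the plane, for the methyl groups never met each other, yet each methyl still had to bear against a hydrogen, and both contacts came at once. The central bond, the forecaster thought, had to stretch, the ring angles to splay and the rings to bend out of plane to ease those contacts, while the electrons shared across the flat bond paid back only a little of the cost. The resting form was pictured as strongly twisted but short of perpendicular, leaning a little away from it, as the small hydrogens on C6 and C7 allowed the lean and some sharing across the bond rewarded it. The ring nitrogen beside C9 and the amino group were set aside as remote influences, and the ether substituent as too far from the bond to matter. The barrier was then reckoned by adding up a cost for each contact between a methyl and a hydrogen.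

Here is what the calculation returned. Each figure below belongs to this path, read in the starting form, at the top of the barrier and in the final form. The zero is the starting minimum, in gas-phase electronic energy. The path passes through a saddle point 17.2 kcal/mol above the start. A single starting conformer lies behind the barrier. For the barrier the forecast stood at 15.0 kcal/mol, 2.2 kcal/mol too low. The end minus the start comes to 0.2 kcal/mol, and the two count as level. Now read the angle between the rings. The twist of one ring against the other reads 0° at the top of the barrier, against about 85° in the starting form and about 85° in the final form. The guess for the twist at the start, 75°, lay about 10° too narrow. The potential aims to copy ωB97M-V/def2-TZVPD. Turn next to the hydrogens that meet across the gap between the rings. Where C1 passes C7, H5···H7 closes to 1.90 Å at the top of the barrier, and where C6 passes C9, H6···H4 closes to 1.90 Å at the top of the barrier. Look also at the frame that holds the rings. C3-C2 measures 1.51 Å at the top of the barrier, against 1.49 Å in the starting form and 1.49 Å in the final form. The angle C3-C2-C9 is 121° in the starting form, 126° at the top of the barrier and 121° in the final form. The torsion angle C1-C3-C2-C9 is 180° at the top of the barrier. A last limit belongs to this account. The passage with C1 facing C9 was not computed.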